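In the reactant of `O=[N+]([O-])c1ccc([C:6]2=[CH:7][C@@:2]3(C(F)(F)F)[C:11](=O)[O:5][C@@H:9]2[CH:10]=[CH:4]3)cc1>>O=[C:11]=[O:5].O=[N+]([O-])c1ccc(-[c:6]2[cH:9][cH:10][cH:4][c:2](C(F)(F)F)[cH:7]2)cc1`, C2 carries a trifluoromethyl group and C9 a single hydrogen, while C6, the neighbour of C9, carries a phenyl ring with a nitro group para to the point of attachment. C2 and C9 belong to a six-membered carbon ring that runs C2, C7, C6, C9, C10, C4 and holds two drawn double bonds, C7-C6 and C4-C10. C7, C10 and C4 each bear one hydrogen. Across this ring, C2 and C9 are also linked through an ester group: C2 is bonded to the carbonyl carbon C11, C11 to the oxygen O5, and O5 to C9. In the reaction two bonds break, C2-C11 and C9-O5. C11 departs with O5 and its carbonyl oxygen as carbon dioxide, in which O5-C11 rises to a double bond. The six ring carbons now form a benzene ring: C2-C4, C2-C7, C10-C9 and C9-C6 gain double-bond character, and C4-C10 and C7-C6 drop from drawn double bonds to ring bonds of that same kind. C2 now bears the trifluoromethyl group as its only substituent, and C9 bears only its hydrogen. The numbers of 30 reactions of our own computing, each, as drawn, a retro-Diels-Alder loss of carbon dioxide from the bicyclic adduct of a 2-pyrone and an alkyne, stand together on a card (a summary in numbers, counted over reactions of one class) of this reaction's class; without exception they start from the adduct of a 2-pyrone with one group at position 3, and a terminal alkyne; their size: 16 to 22 non-hydrogen atoms in all. The level is ωB97M-V/def2-TZVP//B3LYP-D3(BJ)/def2-SVP in the gas phase, the energies are electronic, and a barrier counts from the minimum at the reactant end of the path. From 17.3 kcal/mol to 20.0 kcal/mol run the middle eight tenths of the card's barriers; the median of all is 18.9 kcal/mol. The card's test on itself: each member is left out in turn and given the median of the others; the mean absolute error is 0.7 kcal/mol, and 97% of the estimates lie within two kcal/mol. This reaction's own estimate, made without it, is 18.8 kcal/mol. The calculation on this reaction itself puts the barrier at 19.8 kcal/mol. Among the card's barriers this one lies inside the span that holds eight of ten. The estimate stands 1.0 kcal/mol too low, which is larger than the 0.7 kcal/mol that the card errs by on the mean. At the saddle point, the card has C2-C11 between 1.76 Å and 1.84 Å in eight of ten reactions and estimates 1.79 Å; calculated: 1.81 Å; the card has C9-O5 between 1.86 Å and 1.92 Å in eight of ten reactions and estimates 1.90 Å; calculated: 1.89 Å.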